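`C/[N+:5]([CH2-:1])=[CH:2]\[C:7](C)=O.CS[C:8]#[CH:6]>>CS[C:8]1=[CH:6][CH2:1][N:5](C)[C@@H:2]1[C:7](C)=O`

`C/[N+:5]([CH2-:1])=[CH:2]\[C:7](C)=O.CO[C:8]#[CH:6]>>CO[C:8]1=[CH:6][CH2:1][N:5](C)[C@@H:2]1[C:7](C)=O`

One class holds both reactions shown: taken from left to right as drawn, either one is a 1,3-dipolar cycloaddition of an azomethine ylide to an alkyne.

In the methylthio member and the methoxy member alike, the left-hand side holds the same azomethine ylide. N5 bears a methyl group and a positive charge, C1 is a methylene end with a negative charge, and C2, joined to N5 by a double bond, bears the acetyl group through C7. Beside the ylide stands a terminal alkyne, with C6 as its unsubstituted end and C8 as its substituted end. The right-hand side of each reaction is one neutral molecule with a five-membered ring made of C1, N5, C2, C8 and C6. Two bonds are new there: C2-C8 and C1-C6. The triple bond between C8 and C6 is now a double bond, the double bond between N5 and C2 is now a single bond, and the charges on N5 and C1 are gone. The one group that is changed is on C8: a methylthio group in the methylthio member, a methoxy group in the methoxy member. It sits directly on an atom whose bonds change, on each side: on the left on the alkyne carbon, on the right on the ring carbon that holds the new bond to C2 and the double bond to C6.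

The structures of reactants and products were optimised once, at B3LYP-D3(BJ)/def2-SVP, and both levels use them; either member's reaction energy is a difference between the separate, relaxed molecules of the two sides: right-hand side less left-hand side; only the level changes; the reaction energies stay electronic and in the gas phase; which member has the lower, that is the more negative, reaction energy is said only for differences above 1.0 kcal/mol.

At M06-2X/def2-TZVP, -71.0 kcal/mol is computed as the reaction energy of the methylthio member, -77.5 kcal/mol as that of the methoxy member; the two differ by 6.5 kcal/mol, with the methoxy member the lower.

The reaction energies at ωB97M-V/def2-TZVP are -76.9 kcal/mol (the methylthio member) and -83.6 kcal/mol (the methoxy member): the methoxy member is lower in reaction energy by 6.7 kcal/mol.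

Run the methoxy member's reaction forwards and the methylthio member's backwards, on paper: the energy of that exchange is the methoxy member's reaction energy less the methylthio member's.

The methylthio member's reaction energy shifts by -5.9 kcal/mol between M06-2X/def2-TZVP and ωB97M-V/def2-TZVP; the methoxy member's shifts by -6.1 kcal/mol; that takes the difference from -6.5 kcal/mol to -6.7 kcal/mol: a change of 0.2 kcal/mol.

The count for this class covers 545 pairs built from 374 reactions: 0.3 kcal/mol is the median size of a difference's change, 5.4 kcal/mol that of a reaction energy's shift; in eight pairs out of ten the change is 0.9 kcal/mol or less; ranking is possible at M06-2X/def2-TZVP for 467 pairs: at ωB97M-V/def2-TZVP the ranking comes out the same in 461, opposite in none, too close to call in 6; that count includes this pair.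

If a further pair from the class is to be judged, the difference at ωB97M-V/def2-TZVP can be put equal to the one at M06-2X/def2-TZVP, a rule that is off by 0.9 kcal/mol or less eight times out of ten; of the 467 ranked pairs the ranking survives in 461; single reaction energies are shifted at least twice as much, 5.4 kcal/mol against 0.3 kcal/mol in the median; the counts compare one setting with the other and give no verdict on either level.

Carried over unchanged, this pair's difference would be off by 0.2 kcal/mol, within the 0.9 kcal/mol allowed; and the methoxy member keeps the lower reaction energy from M06-2X/def2-TZVP to ωB97M-V/def2-TZVP.

How often such an estimate holds was counted on some computed cases of the class; for further cases it may hold less often.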